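In `FC(F)(F)[c:2]1[n:4][n:3][n:7](Cc2ccccc2)[n:6]1>>FC(F)(F)[C:2]#[N+:6][N-:7]Cc1ccccc1.[N:4]#[N:3]`, the bonds that have to be broken are C2-N4 and N7-N3, and no bond has to be made between atoms that are apart in the reactant. As drawn, from left to right, this step is a loss of dinitrogen from a 2,5-disubstituted tetrazole to a nitrile imine. The reactant `FC(F)(F)[c:2]1[n:4][n:3][n:7](Cc2ccccc2)[n:6]1` is a tetrazole: a five-membered ring of one carbon and four nitrogen atoms. Going round the ring from the carbon, the atoms run C2, N4, N3, N7, N6, and N6 closes back onto C2. C2 therefore stands between N4 and N6, and N7 stands between N3 and N6. Two ring positions carry substituents. C2 bears a trifluoromethyl group, and N7 bears a benzyl group, a methylene that links it to a phenyl ring. N3, N4 and N6 bear no substituent, and the reactant is drawn neutral, with no formal charge on any atom. Breaking C2-N4 and N7-N3 cuts the ring in two places and leaves two fragments: the neighbouring pair N3 and N4, and the open chain of C2, N6 and N7. The pair leaves as dinitrogen `[N:4]#[N:3]`, in which N3-N4 is a triple bond. The chain is the nitrile imine `FC(F)(F)[C:2]#[N+:6][N-:7]Cc1ccccc1`, in which C2-N6 is drawn as a triple bond, N6 carries a formal positive charge, and N7 carries a formal negative charge. C2 still bears the trifluoromethyl group and N7 the benzyl group. No bond inside either group changes, and the phenyl ring is the only ring in the products. Barriers from the minimum at the reactant end of the path, in electronic energy, in the gas phase, on geometries optimised at B3LYP-D3(BJ)/def2-SVP. From M06-2X/def2-TZVP to ωB97M-V/def2-TZVP this step's barrier goes from 52.2 kcal/mol to 52.4 kcal/mol: by +0.2 kcal/mol. The 40 steps of its class computed alike show +1.3 kcal/mol in the median for that change, eight of ten between +0.4 kcal/mol and +1.5 kcal/mol: this step lies under the lower end of that span. The barrier at M06-2X/def2-TZVP with the class's median added came within 0.9 kcal/mol of the barrier at ωB97M-V/def2-TZVP in eight of ten or more of these steps: allow for as much on a next step of the class. Tried on this step: 53.5 kcal/mol expected, 52.4 kcal/mol found at ωB97M-V/def2-TZVP: off by 1.1 kcal/mol, outside the allowance.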